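What changes, atom by atom, in the step below, and how does this step stand within its class?

The step as drawn is `CO[B:1](OC)[CH2:2]/[CH:4]=[CH:3]/C.[CH2:8]=[O:7]>>CO[B:1](OC)[O:7][CH2:8][C@@H:3](C)[CH:4]=[CH2:2]`. The step drawn here, read from left to right, is an allylboration of an aldehyde.

On the left, the boronic ester carries two methoxy groups on B1, and B1 is bonded to the methylene carbon C2. C2 is bonded to C4, and C4 is double-bonded to C3, which bears a methyl group and one hydrogen. The partner is formaldehyde, with C8 double-bonded to O7 and two hydrogens on C8. On the right stands one molecule, a borate ester with three oxygens on B1 and a terminal vinyl group made of C4 and C2. Two bonds are new on the product side, C3-C8 and B1-O7, and one is gone, C2-B1. C4-C2 rises to a double bond, C3-C4 drops to a single bond, and O7-C8 drops to a single bond. In the product, C3 bears four different groups: the hydrogen, the methyl group, C4 and C8. It is a stereocentre, with the configuration drawn.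

Reaction energies are differences between the separate, relaxed molecules of the two sides; the comparison is of electronic energies in the gas phase; only the level of the energy changes: the geometries are those of B3LYP-D3(BJ)/def2-SVP. For this step the calculation gives a reaction energy of -51.2 kcal/mol at M06-2X/def2-TZVP and of -48.2 kcal/mol at ωB97M-V/def2-TZVP; the shift is +3.0 kcal/mol. In this class, with 98 steps counted, the shift has a median of +2.6 kcal/mol, eight of ten from +2.1 kcal/mol to +3.1 kcal/mol; among those counted, this step lies inside that span. Given a further step of the class, the class's rule gives its reaction energy at ωB97M-V/def2-TZVP as the one at M06-2X/def2-TZVP plus 2.6 kcal/mol, usually to within 0.5 kcal/mol, as far as that span reaches from the median; it is the shift's spread that the margin measures: how near either level comes to the true value is another matter. Applied to this step, the rule turns -51.2 kcal/mol into -48.6 kcal/mol (plus 2.6 kcal/mol), where ωB97M-V/def2-TZVP gives -48.2 kcal/mol, a gap of 0.4 kcal/mol, inside the margin.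

How often such an estimate holds was counted on some computed cases of the class; for further cases it may hold less often.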